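Six atoms form the ring in which the bonds change, and the first thing to establish is which six. Take the acetoxymethyl member as drawn: `Br[C:9]([CH:2]=[CH2:1])=[CH2:8].CC(=O)OC[CH:4]=[O:7]>>CC(=O)OC[C@H:4]1[CH2:1][CH:2]=[C:9](Br)[CH2:8][O:7]1`. C1, C2, C9 and C8 belong to the diene `[CH2:1]=[CH:2][C:9](=[CH2:8])Br`, while C4 and O7 are the carbon and the oxygen of the aldehyde group in `CC(=O)OC[CH:4]=[O:7]`. Two bonds form, C1-C4 and C8-O7, and they close the ring of the product `CC(=O)OC[C@H:4]1[CH2:1][CH:2]=[C:9](Br)[CH2:8][O:7]1`. As the structures are drawn, C4-O7 drops to a single bond, C1-C2 drops to a single bond, C9-C8 drops to a single bond, and C2-C9 rises to a double bond. The bromine stays on C9.

All four members share this diene and this set of reacting positions. What, then, differs between them? The group on C4 varies, and it stands directly on an atom of the new ring, on the carbon that gains the bond to C1. The 1,3-dioxolan-2-yl member brings `O=CC1OCCO1`, the oxazol-2-yl member brings `O=Cc1ncco1`, and the difluoromethyl member brings `O=CC(F)F`.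

Read each group outward from C4. The acetoxymethyl group places a methylene carbon there, with the ester oxygen on that carbon. The 1,3-dioxolan-2-yl group places a ring carbon bearing two oxygens there, and the difluoromethyl group a carbon bearing two fluorines. The oxazol-2-yl group is attached through a carbon that lies between oxygen and nitrogen in a five-membered ring.

The drawings allow two sortings. By shape of the group, the 1,3-dioxolan-2-yl and oxazol-2-yl members carry a ring attached through a ring carbon, and the acetoxymethyl and difluoromethyl members carry an open group. By the atom next to C4, that carbon bears two atoms other than carbon and hydrogen in three members, and one such atom in the acetoxymethyl member. Does either sorting say anything about the climb? Drawings cannot answer that. Three things have to be known: how high each barrier is, what changes along with it, and where the new bonds stand at the transition state.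

One convention comes ahead of any energy: unless the sentence names something else, read every energy as electronic energy at ωB97M-V/def2-TZVP on geometries from B3LYP-D3(BJ)/def2-SVP in the gas phase and every barrier as measured from the separated molecules. The members are compared by their exo transition states, and the endo ones are left out. How high, then, is each barrier? In rising order of the barrier in electronic energy above the separated molecules at ωB97M-V/def2-TZVP//B3LYP-D3(BJ)/def2-SVP in the gas phase: the 1,3-dioxolan-2-yl member, 20.9 kcal/mol, and the difluoromethyl member, 21.3 kcal/mol, about the same; the oxazol-2-yl member, 25.5 kcal/mol, and the acetoxymethyl member, 26.1 kcal/mol, about the same. The calculation finds a range of 5.2 kcal/mol between the lowest and the highest value of the barrier in electronic energy above the separated molecules at ωB97M-V/def2-TZVP//B3LYP-D3(BJ)/def2-SVP in the gas phase in the series.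

A barrier describes only the climb. Where does the path end, once the ring has closed? In rising order of the reaction energy in electronic energy between the separate, relaxed molecules of the two sides at ωB97M-V/def2-TZVP//B3LYP-D3(BJ)/def2-SVP in the gas phase: the difluoromethyl member, -34.6 kcal/mol; the 1,3-dioxolan-2-yl member, -33.4 kcal/mol; the oxazol-2-yl member, -29.2 kcal/mol, and the acetoxymethyl member, -28.9 kcal/mol, about the same. Does the reaction energy go along with the barrier here?

Among the four members, in every pair that differs in both, the lower barrier in electronic energy above the separated molecules at ωB97M-V/def2-TZVP//B3LYP-D3(BJ)/def2-SVP in the gas phase goes with the lower reaction energy between the separate, relaxed molecules of the two sides.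

Next come the two new bonds. Bond orders are Wiberg bond orders in the IAO basis and charges are IAO charges, at B3LYP-D3(BJ)/def2-SVP. How far has C1-C4 come at each transition state? In rising order of the share of its change in bond order that C1-C4 has made at the transition state: the oxazol-2-yl member, 37%; the difluoromethyl member, 44%, and the 1,3-dioxolan-2-yl member, 45%, and the acetoxymethyl member, 48%, about the same. And what of C8-O7? In rising order of the share of its change in bond order that C8-O7 has made at the transition state: the difluoromethyl member, 35%, and the 1,3-dioxolan-2-yl member, 36%, and the acetoxymethyl member, 38%, about the same; the oxazol-2-yl member, 46%.

A share of bond order is one measure of a new bond, and a careful reader will ask for the plain distance as well. The optimised structures have a C1-C4 distance of 2.05 Å at the transition state of the acetoxymethyl member and a C1-C4 distance of 2.07 Å at the transition state of the 1,3-dioxolan-2-yl member. Beside these stand a C1-C4 distance of 2.23 Å at the transition state of the oxazol-2-yl member and a C1-C4 distance of 2.09 Å at the transition state of the difluoromethyl member. Does this distance go along with the barrier?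

Among the four members, in two of the three pairs that differ in both, the lower barrier in electronic energy above the separated molecules at ωB97M-V/def2-TZVP//B3LYP-D3(BJ)/def2-SVP in the gas phase goes with the shorter C1-C4 distance at the transition state, in the other one with the longer: the two do not go one way together; in one further pair the barrier differs though that distance does not.

Now the charges at the transition state, on O7 and then on C4. In rising order of the charge on O7 at the transition state: the 1,3-dioxolan-2-yl member, -0.44 e, and the acetoxymethyl member, -0.43 e, and the difluoromethyl member, -0.42 e, about the same; the oxazol-2-yl member, -0.38 e. On C4, the atom that bears the varied group, the calculation has 0.14 e on C4 at the transition state of the acetoxymethyl member and 0.13 e on C4 at the transition state of the 1,3-dioxolan-2-yl member. The other two members show 0.12 e on C4 at the transition state of the oxazol-2-yl member and 0.12 e on C4 at the transition state of the difluoromethyl member.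

One question is still open: where does each transition state stand on the path from the separate molecules to the ring? The transition state of the difluoromethyl member is early. The transition state of the acetoxymethyl member is central, and the transition state of the 1,3-dioxolan-2-yl member is central. The transition state of the oxazol-2-yl member is central.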